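What sits at the reacting atoms? The reaction as drawn is `CC(=O)[CH:4]=[N+:2]=[N-:8].C[CH:3]=[S:5]>>CC(=O)[C@H:4]1[N:2]=[N:8][C@@H:3](C)[S:5]1`. In the diazo compound, C4 bears a hydrogen and an acetyl group, with N2 next to it and N8 at the end of the chain; N2 has a formal positive charge and N8 a formal negative charge. In the thiocarbonyl partner, C3 bears a hydrogen and a methyl group and is doubly bonded to S5.

The step drawn here, read from left to right, is a 1,3-dipolar cycloaddition of a diazo compound to a thiocarbonyl group.

Which atoms join? Two bonds form: C4-S5 joins the diazo carbon to sulfur, and N8-C3 joins the terminal nitrogen to the thiocarbonyl carbon.

What becomes of the double bonds at the reacting carbons? C4-N2 drops to a single bond, and S5-C3 drops to a single bond.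

What is new in the product? The formal charges are gone, and C4 and C3 are stereocentres, each with four different substituents.

The geometries are those optimised in the gas phase, and a solvent model enters by single-point energies on them; the level is B3LYP-D3(BJ)/def2-SVP throughout, and the kind of energy is electronic; as its zero a barrier has the separated molecules.

This step's barrier is 3.9 kcal/mol in the gas phase and 5.9 kcal/mol in a conductor-like polarizable continuum model of acetonitrile; the shift with the change of medium is +2.0 kcal/mol.

In the class as counted, 46 steps, this change of medium moves the barrier by +1.8 kcal/mol in the median; +0.8 kcal/mol to +2.6 kcal/mol covers eight of ten steps; this step, itself counted, lies within that span.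

When a further step of the class is taken up, the barrier in the gas phase plus 1.8 kcal/mol serves as the estimate of the one in the conductor-like model of acetonitrile; the margin that goes with the estimate is 1.0 kcal/mol, the span's greatest distance from the median; no error of a continuum model is in that margin, only the spread of the shift; the margin of this class is larger than half of its median shift (1.0 kcal/mol against 1.8 kcal/mol): in eight of ten counted steps the barrier shifts the same way, by +0.8 kcal/mol at one end and +2.6 kcal/mol at the other.

Taking this step as the case, 3.9 kcal/mol plus 1.8 kcal/mol is 5.7 kcal/mol; the calculation in the conductor-like model of acetonitrile gives 5.9 kcal/mol, and that leaves 0.2 kcal/mol, inside the margin; the barrier in the gas phase, left as it is, lies 2.0 kcal/mol from the value computed in the conductor-like model of acetonitrile.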